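`CC(C)(C)O[C:9]1=[C:1](C)[N:2](C)[C:3](=[O:4])[C:7]1=O`

C9 carries a tert-butoxy group and C1 a methyl group, and a double bond joins these two carbons. N2 carries a second methyl group. C3 and C7 are both carbonyl carbons: C3 holds O4, and C7 holds the other oxygen. C3 stands between N2 and C7, so this carbon is tied into the ring by exactly two bonds. The molecule `CC1=C(OC(C)(C)C)C(=O)C(=O)N1C` is a five-membered ring.

The reaction as drawn is `CC(C)(C)O[C:9]1=[C:1](C)[N:2](C)[C:3](=[O:4])[C:7]1=O>>CC(C)(C)O[C:9](/[C:1](C)=[N:2]/C)=[C:7]=O.[C-:3]#[O+:4]`. As drawn, from left to right, this step is a loss of carbon monoxide from a pyrrole-2,3-dione to an imidoylketene. N2-C3 and C3-C7 both break, and C3 departs with O4. N2-C1 rises to a double bond, C9-C1 drops to a single bond, C7-C9 rises to a double bond, and C3-O4 rises to a triple bond.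

From the structures one would expect these two breaking bonds to differ. The forecaster reasoned that a bond between two carbonyl carbons would be weak. It reasoned that N2-C3 would be reinforced by donation from the nitrogen lone pair. C3-C7 should therefore lengthen first, and N2-C3 should let go only then. The forecaster concluded that the transition state would show a partly opened ring with C3 still held by N2. That sequence should give a path in two stages. The transition state should come late, with both bonds considerably stretched. The forecaster guessed a value for the barrier as well.

For all that comes next, the level is B3LYP-D3(BJ)/def2-SVP in the gas phase and the energies are given in electronic energy, unless something else is named; a barrier is counted from the minimum at the reactant end of the path. By bond order is meant the Wiberg bond order in the IAO basis, by charge the IAO charge.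

Where does the transition state lie? The transition state comes at 63% of the stretch of the path in which the bonds change. At C3, the atom shared by both breaking bonds, at 63% of the stretch of the path in which the bonds change the electronic energy at B3LYP-D3(BJ)/def2-SVP in the gas phase is 51.9 kcal/mol above the minimum at the reactant end of the path, with N2-C3 at 2.16 Å (bond order 0.28), C3-C7 at 2.37 Å (0.18).

How high is the climb? The calculation gives a 51.9 kcal/mol barrier in electronic energy above the minimum at the reactant end of the path at B3LYP-D3(BJ)/def2-SVP in the gas phase. Right beside it stands a 48.9 kcal/mol barrier in electronic energy above the minimum at the reactant end of the path at ωB97M-V/def2-TZVP//B3LYP-D3(BJ)/def2-SVP in the gas phase. The blind forecast of 37.0 kcal/mol for the barrier in electronic energy above the minimum at the reactant end of the path at B3LYP-D3(BJ)/def2-SVP in the gas phase came out 14.9 kcal/mol too low. On the place of the saddle, the blind forecast that the transition state would be late holds: judged by how far the bond changes have come, the transition state is late.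

How many stages does the path have? The forecast that the path would run in two stages does not hold: the path has a single stage.

Do N2-C3 and C3-C7 change together or one after the other? N2-C3 reaches half of its change at 39% of the stretch of the path in which the bonds change; C3-C7 reaches half of its change at 42% of that stretch. The blind forecast that C3-C7 would change before N2-C3 along the path stays open: the calculation does not settle it.

For N2-C3 and C3-C7 once more, at 98% of the stretch of the path in which the bonds change the electronic energy at B3LYP-D3(BJ)/def2-SVP in the gas phase is 48.7 kcal/mol above the minimum at the reactant end of the path, with N2-C3 at 2.51 Å (bond order 0.11), C3-C7 at 2.81 Å (0.03). At 98% of that stretch the path is not yet at its end: the energy there lies 3.9 kcal/mol above the minimum at the product end of the path. The step has a reaction energy in electronic energy between the minima at the two ends of the path at B3LYP-D3(BJ)/def2-SVP in the gas phase that comes to 44.8 kcal/mol. With the geometries unchanged, a better level, ωB97M-V/def2-TZVP, gives this step a reaction energy of +36.1 kcal/mol.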